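Student: When these two molecules close up to a ring, where on the way does the top of the hill lie, and what are the two new carbon-carbon bonds doing there?

Tutor: Let us start at the reactant end, where nothing has changed yet, and simply read the drawings. One partner is `C/[N+:7]([CH2-:5])=[CH:8]\C#N`. Its nitrogen N7 carries a formal positive charge, a methyl group and two carbon neighbours: the methylene carbon C5, drawn with a formal negative charge, and C8, which bears one hydrogen and the cyano group. The other partner is `CC(=O)N[CH:4]=[CH2:6]`. It has a carbon-carbon double bond between C4 and C6; C4 carries the nitrogen of the acetamide group, and C6 is the unsubstituted methylene end.

Now look at the product, `CC(=O)N[C@@H:4]1[CH2:5][N:7](C)[C@@H:8](C#N)[CH2:6]1`. It holds a five-membered ring made of four carbons and one nitrogen. To get there, two bonds form: C8-C6 is a new bond, and C5-C4 is a new bond. The bond C6-C4 drops to a single bond, and so does N7-C8. The formal charges on C5 and N7 are gone in the product. The transition state has the exo shape.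

That leaves us with plain questions. How many stages does the path have? Where on it does the transition state come? How far along is each new bond there? And how high is the barrier?

Two conventions are needed for the walk. For the energies, barriers are counted from the complex of the two partners; unless something else is named they are given in electronic energy, in the gas phase, at B3LYP-D3(BJ)/def2-SVP. For the bonds, bond orders are Wiberg bond orders in the IAO basis.

On the number of stages, the path has a single stage.

Now we walk. At the start of the stretch, watch the two carbon pairs that are to be joined, C8 with C6 and C5 with C4, and ask how far apart they stand and what the energy is. In the calculation, at 1% of the stretch of the path in which the bonds change the electronic energy at B3LYP-D3(BJ)/def2-SVP in the gas phase is 3.8 kcal/mol above the complex of the two partners, with C8-C6 at 2.90 Å (bond order 0.05), C5-C4 at 2.84 Å (0.05).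

Next, keep your eye on the same two distances and their bond orders, and go on to the middle of the stretch. There, at 50% of that stretch the energy is 9.3 kcal/mol, with C8-C6 at 2.33 Å (bond order 0.34), C5-C4 at 2.26 Å (0.36).

Where is the top relative to that point? The computed path says that the transition state comes at 46% of the stretch of the path in which the bonds change. Judged by how far the bond changes have come, the transition state is early.

What of your question about the two new bonds at the top? According to the bond orders, C5-C4 and C8-C6 are about equally far along at the transition state. You can also ask where each bond passes the midpoint of its own change. For one of them, C8-C6 reaches half of its change at 59% of the stretch of the path in which the bonds change. For the other, C5-C4 reaches half of its change at 57% of that stretch.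

What remains is the height of the hill. The path we have walked has a barrier in electronic energy above the complex of the two partners at B3LYP-D3(BJ)/def2-SVP in the gas phase that comes to 9.4 kcal/mol. Taking the same geometries to a second level, the calculation gives a barrier in electronic energy above the complex of the two partners at ωB97M-V/def2-TZVP//B3LYP-D3(BJ)/def2-SVP in the gas phase that comes to 9.2 kcal/mol.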